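`C/[N:1]=[N+:2](\C)[N-:7]C.C[CH:8]=[CH2:4]>>C[N:1]1[N:2](C)[N:7](C)[C@@H:8](C)[CH2:4]1`

`C/[N:1]=[N+:2](\C)[N-:7]C.C[Se][CH:8]=[CH2:4]>>C[Se][C@H:8]1[N:7](C)[N:2](C)[N:1](C)[CH2:4]1`

The two reactions drawn here belong to one class: read from left to right, each is a 1,3-dipolar cycloaddition of an azimine to an alkene.

Both the methyl member and the methylseleno member start from one and the same azimine, `C/[N:1]=[N+:2](\C)[N-:7]C`, a chain of three nitrogen atoms, N1, N2 and N7, each carrying one methyl group. As drawn, N1 is double-bonded to N2, N2 holds the formal positive charge and N7 holds the formal negative charge. Its partner is a terminal alkene with a methylene end at C4: propene in the methyl member, methyl vinyl selenide in the methylseleno member. In both reactions N1-C4 forms and N7-C8 forms, two new bonds that join the ends of the nitrogen chain to the ends of the alkene. No drawn bond breaks. C4-C8 drops to a single bond, and N1-N2 drops to a single bond. The one group that is changed is the substituent on C8: a methyl group in the methyl member, a methylseleno group attached through selenium in the methylseleno member. C8 gains a bond in the reaction, and the changed group stands directly on it. Each product is a saturated five-membered ring of N1, N2, N7, C8 and C4, free of formal charges, with a methyl group on every nitrogen.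

A barrier means, for both members, the height above the separated molecules; one set of geometries, from B3LYP-D3(BJ)/def2-SVP, serves both kinds of energy, and the harmonic frequencies come from there too; every barrier below is computed at B3LYP-D3(BJ)/def2-SVP in the gas phase; two barriers that lie 1.0 kcal/mol or less apart count as too close to call; a free energy here means 298.15 K and an ideal gas at 1 atm for every molecule; at the saddle point the two molecules move as one: of two molecules' translation and rotation only one molecule's is left, and the free energy counts that loss where the electronic energy does not.

The methyl member comes to a barrier of 15.9 kcal/mol in electronic energy, the methylseleno member to one of 13.1 kcal/mol; between the two lies a gap of 2.8 kcal/mol, the methylseleno member being the lower.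

In free energy, the methyl member has a barrier of 30.5 kcal/mol and the methylseleno member one of 27.7 kcal/mol: the two lie 2.8 kcal/mol apart, and the methylseleno member has the lower barrier.

Between electronic energy and free energy the two barriers move by +14.6 kcal/mol (the methyl member) and +14.6 kcal/mol (the methylseleno member); the gap, the methylseleno member's barrier less the methyl member's, stays at -2.8 kcal/mol: unchanged to the tenth.

Across 189 counted pairs of 162 reactions in this class, the median size of a barrier's move is 15.6 kcal/mol, that of a gap's move 0.5 kcal/mol; 1.0 kcal/mol or less is the move of eight gaps in ten; among the 117 pairs with a called gap in electronic energy the order is the same in free energy for 98, the other way round for none and too close to call for 19; this pair is among those counted.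

Turning to a further pair of the class, the gap in electronic energy carries over to free energy as it is, within 1.0 kcal/mol in eight cases of ten; the barriers themselves move at least twice as far: 15.6 kcal/mol in the median against 0.5 kcal/mol; what is counted is what the change of the kind of energy does to a pair's gap, not the error of the harmonic treatment.

This pair's gap moves by 0.0 kcal/mol, within the allowance of 1.0 kcal/mol; and the order stands: the lower barrier is the methylseleno member's in electronic energy and in free energy.

How often such an estimate holds was counted on some computed cases of the class; for further cases it may hold less often.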